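`C[C:7](=[O:8])/[CH:3]=[C:4](/c1cccnc1)[CH3:2]`

H2-O8 to make and H2-C2 to break, that's the job in `C[C:7](=[O:8])/[CH:3]=[C:4](/c1cccnc1)[CH3:2]>>C/[C:7]([OH:8])=[CH:3]/[C:4](c1cccnc1)=[CH2:2]`. As drawn, from left to right, this step is a [1,5] sigmatropic shift of hydrogen from a methyl group, cis to the carbonyl group, to the oxygen of an enone or enal, giving a dienol. Note to self, start with the reactant: it is a methyl ketone whose carbonyl carbon also carries a carbon-carbon double bond. C7 has its double bond to O8, an unlabelled methyl group and a single bond to C3. C3 bears one hydrogen and is double-bonded to C4. C4 holds two further substituents: the methyl carbon C2, which bears H2 and two other hydrogens, and a six-membered pyridine ring. That ring is attached through a carbon with one ring carbon between it and the ring nitrogen. Across C3-C4 as drawn, C2 stands cis to C7 and the ring stands trans to C7. The chain from C2 to O8 runs through C4, C3 and C7. In the dienol, the former H2 sits on O8, a hydroxyl group on C7. C2-C4 rises to a double bond, with C2 now a terminal methylene carbon. C4-C3 drops to a single bond, C3-C7 rises to a double bond, and C7-O8 drops to a single bond. Across C3-C7 as drawn, O8 stands cis to C4. Measured from the reactant at its lowest located minimum, the two barriers share one level, B3LYP-D3(BJ)/def2-SVP, which also gave geometries and harmonic frequencies; the gas counts as ideal, 1 atm, 298.15 K; in this class one molecule passes through the saddle point. To reach a free energy of activation the electronic barrier is corrected for zero-point energy, for thermal enthalpy and, through minus the temperature times its change, for entropy. In free energy the barrier of this step reads 24.8 kcal/mol, in electronic energy 26.3 kcal/mol: they differ by the correction, -1.5 kcal/mol. 225 steps of the class are counted: their median correction is -1.6 kcal/mol, and four of five run from -2.0 kcal/mol to -1.2 kcal/mol; this step's correction lies inside that range. An estimate for a further step of the class: its electronic barrier with 1.6 kcal/mol taken off, give or take 0.4 kcal/mol; at least four counted steps in five bear that out. What the median correction gives here, 24.7 kcal/mol, misses the computed 24.8 kcal/mol by 0.1 kcal/mol: inside the margin.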